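Before any energy is quoted, what do the drawn structures say? In `C[CH:6]([C:8](N)=O)[NH:2][NH:5]O` the carbon C6 bears a methyl group, the amide carbon C8 and the nitrogen N2. N2 is joined to N5, and N5 holds a hydroxyl group and the hydrogen H5. C8 belongs to a primary amide, with its carbonyl oxygen and its amino group.

The products are `C[CH-:6]/[NH+:2]=[N:5]/O` and `N[CH:8]=O`. In the same step C6-C8 breaks, N5-H5 breaks and C8-H5 forms. The amide carbon leaves with the hydrogen that stood on N5, and what stays behind is drawn with a negative formal charge on C6, a positive one on N2 and a double bond from N2 to N5.

The saddle point and the minima on both sides were optimised at B3LYP-D3(BJ)/def2-SVP, and every other level is a single point on those geometries. How high is the barrier, and how does the number differ with the level that is asked? A convention is needed before any answer: what follows is electronic energy at B3LYP-D3(BJ)/def2-SVP in the gas phase wherever nothing else is named, with each barrier counted from the minimum at the reactant end of the path.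

What does the dispersion term do? In the calculation, at B3LYP-D3(BJ)/def2-SVP, in electronic energy, the D3(BJ) dispersion term moves the barrier, counted from the minimum at the reactant end of the path, by 0.3 kcal/mol, which counts as about the same.

What comes of leaving the geometry's own level for another one? On those geometries, going from B3LYP-D3(BJ)/def2-SVP to M06-2X/def2-TZVP//B3LYP-D3(BJ)/def2-SVP, in electronic energy in the gas phase, raises the barrier, counted from the minimum at the reactant end of the path, by 6.9 kcal/mol. For the remaining level, going from B3LYP-D3(BJ)/def2-SVP to ωB97M-V/def2-TZVP//B3LYP-D3(BJ)/def2-SVP, in electronic energy in the gas phase, raises the barrier, counted from the minimum at the reactant end of the path, by 6.9 kcal/mol.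

Now the barriers themselves, in the same order of levels. The geometry's own level yields a 59.2 kcal/mol barrier in electronic energy above the minimum at the reactant end of the path at B3LYP-D3(BJ)/def2-SVP in the gas phase. With the dispersion term left out, the step has a 59.6 kcal/mol barrier in electronic energy above the minimum at the reactant end of the path at B3LYP/def2-SVP//B3LYP-D3(BJ)/def2-SVP in the gas phase. Next comes a 66.2 kcal/mol barrier in electronic energy above the minimum at the reactant end of the path at M06-2X/def2-TZVP//B3LYP-D3(BJ)/def2-SVP in the gas phase. The remaining level has a 66.2 kcal/mol barrier in electronic energy above the minimum at the reactant end of the path at ωB97M-V/def2-TZVP//B3LYP-D3(BJ)/def2-SVP in the gas phase.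

What separates the minima at the two ends? Computed at the geometry's own level, the step shows a reaction energy of 30.8 kcal/mol in electronic energy between the minima at the two ends of the path at B3LYP-D3(BJ)/def2-SVP in the gas phase. The same geometries bring a reaction energy of 29.5 kcal/mol in electronic energy between the minima at the two ends of the path at B3LYP/def2-SVP//B3LYP-D3(BJ)/def2-SVP in the gas phase. Then there is a reaction energy of 35.4 kcal/mol in electronic energy between the minima at the two ends of the path at M06-2X/def2-TZVP//B3LYP-D3(BJ)/def2-SVP in the gas phase. The closing entry is a reaction energy of 36.9 kcal/mol in electronic energy between the minima at the two ends of the path at ωB97M-V/def2-TZVP//B3LYP-D3(BJ)/def2-SVP in the gas phase.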